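Let us put the ring on the board and start where the forecaster started. On seeing `O[C@H:4]1[CH2:9][CH2:3][C@H:1]1O`, the forecaster thought of a four-membered carbon ring that splits into two alkenes. The whole change is `O[C@H:4]1[CH2:9][CH2:3][C@H:1]1O>>O[CH:1]=[CH2:3].O[CH:4]=[CH2:9]`. We read the drawing together. C4 and C1 are neighbours in the ring and each carries a hydroxyl group. C9 and C3 are the two methylene carbons, also neighbours. C4-C1 breaks and C9-C3 breaks, and these two bonds lie opposite each other in the ring. What stays behind are the two carbon pairs of the products, each of them `C=CO`.

Now the reasoning, as it went with nothing but these structures in view. The forecaster argued that an even cleavage of both ring bonds should be disfavoured on orbital grounds, so one bond would stretch ahead of the other. It reasoned that a hydroxyl group should stabilise a developing radical centre on its own carbon through the oxygen lone pair. The forecaster concluded that C4-C1 would be the leading bond, since both nascent centres would then sit on oxygen-bearing carbons. Stretching C9-C3 in the lead would, in the forecaster's view, leave plain methylene centres with no such help. So C4-C1 was expected to be long at the saddle point, while C9-C3 was expected to be stretched but still partly bonded. With one bond gone a long way and the other lagging, the forecaster judged that the saddle point should sit midway along the overall change. For the height of the climb, the forecaster thought that the parent ring would be costly to open, and that the two hydroxyl groups at the leading bond should take something off that cost. It also reasoned that the enol products should profit from conjugation of the oxygen lone pair with the new double bond.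

Now we wipe that half of the board and write up what the calculation has. We begin with geometry, at the bond between the two hydroxyl-bearing carbons. The optimised ring starts with C4-C1 measuring 1.55 Å at the reactant end of the path, and the saddle point has C4-C1 measuring 2.06 Å at the transition state. The forecast of 2.30 Å for C4-C1 was 0.24 Å too long. We move across the ring to the methylene pair. There we find C9-C3 measuring 1.55 Å at the reactant end of the path, and then C9-C3 measuring 2.23 Å at the transition state. For this second distance, the forecast of 1.90 Å for C9-C3 was 0.33 Å too short.

Next we ask how far the bonding itself has moved, and we need a convention for that: bond orders are Wiberg bond orders in the IAO basis and charges are IAO charges, at B3LYP-D3(BJ)/def2-SVP. In these terms C4-C1 stands at 64% of its change in bond order at the transition state, and C9-C3 stands at 72% of its change in bond order. The forecast that C4-C1 would be the leading bond does not hold: C9-C3 is further along in both length and bond order. For the pair as a whole, on average the two breaking bonds stand at 68% of their change in bond order. The other two ring bonds show a bond order of 1.14 for C4-C9 and a bond order of 1.21 for C3-C1. As to where the saddle point lies along the change, the blind forecast that the transition state would be central does not hold: the transition state is late.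

What remains is the energy, and again the convention goes on the board: the level is ωB97M-V/def2-TZVP//B3LYP-D3(BJ)/def2-SVP in the gas phase and the energies are given in electronic energy, unless something else is named; a barrier is counted from the minimum at the reactant end of the path. The end point of the path gives a reaction energy in electronic energy between the minima at the two ends of the path at ωB97M-V/def2-TZVP//B3LYP-D3(BJ)/def2-SVP in the gas phase that comes to 14.1 kcal/mol. The climb out of the ring comes out as a barrier of 94.9 kcal/mol in electronic energy above the minimum at the reactant end of the path at ωB97M-V/def2-TZVP//B3LYP-D3(BJ)/def2-SVP in the gas phase. On that height, the blind forecast of 57.0 kcal/mol for the barrier in electronic energy above the minimum at the reactant end of the path at ωB97M-V/def2-TZVP//B3LYP-D3(BJ)/def2-SVP in the gas phase was 37.9 kcal/mol too low.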